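`N#C[C:8]1(C#N)[CH2:9][N:4]1c1ccc(-c2ccncc2)cc1`

Start with what sits on the ring, and take its three atoms one at a time. C8 carries two cyano groups. C9 is a plain methylene carbon with its two hydrogens. N4 carries a phenyl ring, and that phenyl ring bears a pyridine ring at the position para to N4.

Here is the step as drawn: `N#C[C:8]1(C#N)[CH2:9][N:4]1c1ccc(-c2ccncc2)cc1>>N#C[C-:8](C#N)[N+:4](c1ccc(-c2ccncc2)cc1)=[CH2:9]`.

What do you see on the left? You see a three-membered ring of two carbons and one nitrogen, and no formal charge anywhere. What do you see on the right? The three-membered ring is gone, and an open chain runs from C8 through N4 to C9. Which bond has to go? Compare the two sides and you will find that C8-C9 breaks. What happens at the other end of that bond? N4-C9 rises to a double bond, and C9 ends up as a methylene end with both of its hydrogens still in place.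

Now count the bonds at each atom. On the left, C8 has four neighbours: two cyano carbons, N4 and C9. On the right it has three, and it is drawn with a negative formal charge. N4 keeps the same three neighbours on both sides, yet on the right one of its links is double, and it is drawn with a positive formal charge. The two charges cancel, and the molecule stays neutral overall. Nothing joins and nothing leaves, so one molecule goes in and one comes out, with the same atoms. What about the pyridine nitrogen? It is a different nitrogen, it bears no label, and its ring is drawn the same on both sides.

How high is the barrier to this ring opening?

Each number in a solvent rests on single points at the gas-phase geometries, in electronic energy at B3LYP-D3(BJ)/def2-SVP, and is set against the gas phase; the barrier is counted from the minimum at the reactant end of the path; up to 0.5 kcal/mol counts as about the same. The calculation finds a barrier of 24.6 kcal/mol in the gas phase. The conductor-like model lowers the barrier by 2.1 kcal/mol in acetonitrile and lowers it by 1.0 kcal/mol in toluene. SMD lowers the barrier by 2.0 kcal/mol in acetonitrile and lowers it by 1.3 kcal/mol in toluene. For each solvent the two continuum models, the conductor-like one and SMD, give barriers within 0.5 kcal/mol of each other. By charge is meant the IAO charge. The labelled atoms are C8 with its two cyano groups, the methylene carbon C9, and N4 with its aryl group, and at them C8-C9 breaks and N4-C9 rises to a double bond. At the transition state the labelled atoms bear 0.14 e less charge, signs aside, than at the reactant end of the path. In every 100 steps computed alike whose labelled atoms bear over 0.10 e less charge, signs aside, at the transition state, acetonitrile in the conductor-like model lowers the barrier in 31, raises it in 34 and leaves it about the same in 35: this step belongs to the 31 with the lower barrier; in SMD acetonitrile lowers this step's barrier. This step's gas-phase barrier is better taken from ωB97M-V/def2-TZVP, which on the same geometries gives 32.7 kcal/mol.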